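For the step `C[C:7](C)([CH:6]=O)[CH:9](O)[CH3:2]>>C[C:7](C)=[CH:9]O.O=[CH:6][CH3:2]`, which bonds are made and broken, and what barrier does the calculation give for it?

Its class: steps of two public data sets, computed anew, in which bonds between the same elements form, break and change their order in the same pattern.

The bond to be made is C2-C6, and the bonds to be broken are C7-C6 and C9-C2. One bond forms and two break, all between carbon atoms, and C7-C9 rises to a double bond. The reactant is a single molecule, a hydroxy aldehyde with a chain of four carbons, running C2, C9, C7, C6. C6 is the aldehyde carbon: it bears one hydrogen and the doubly bonded oxygen, and its remaining bond runs to C7. C7 is quaternary: besides C6 and C9 it carries two methyl groups and no hydrogen. C9 carries one hydrogen, the hydroxyl group and C2. C2 is a methyl carbon, with three hydrogens and C9 as its one carbon neighbour. The methyl group of C2 thus passes from C9 to C6. Every bond to hydrogen or to oxygen stands on both sides of the arrow. The reacting atoms at the saddle point form a ring of four atoms: C2, C6, C7 and C9. Two molecules result. The new bond C2-C6 makes acetaldehyde, whose carbonyl carbon C6 now bears the methyl group. The new double bond C7-C9 makes an enol, in which C7 bears its two methyl groups and C9 its hydrogen and hydroxyl group.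

The geometries come from B3LYP-D3(BJ)/def2-SVP; the barriers, electronic energies in the gas phase, count from the minimum at the reactant end of the path. From B3LYP/def2-SVP to B3LYP-D3(BJ)/def2-SVP this step's barrier goes from 77.6 kcal/mol to 77.7 kcal/mol: by +0.1 kcal/mol. Over 413 steps of the class, computed alike, that change has a median of -0.5 kcal/mol; its middle eight tenths run from -1.3 kcal/mol to +0.1 kcal/mol: this step lies at the upper edge of that span. Between B3LYP/def2-SVP and B3LYP-D3(BJ)/def2-SVP the class's median move is small, -0.5 kcal/mol: on a next step of this class computed alike it is the allowance that counts: 0.8 kcal/mol around the barrier at B3LYP/def2-SVP with the median added, as in eight of ten or more of these steps. This step's own sum, 77.1 kcal/mol, misses its barrier at B3LYP-D3(BJ)/def2-SVP by 0.6 kcal/mol: within the allowance; with nothing added the two barriers lie 0.1 kcal/mol apart; this step is one of the 413 steps counted.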